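Two bonds have to be made in `CC(=O)/[CH:2]=[N+:5](\C)[CH2-:8].CN(C)[CH:7]=[CH2:4]>>CC(=O)[C@@H:2]1[N:5](C)[CH2:8][C@H:7](N(C)C)[CH2:4]1`: C2-C4 and C8-C7. The drawing marks no bond as broken. C4-C7 and C2-N5 each drop to a single bond.

One reactant is `[CH2-:8]/[N+:5](C)=[CH:2]/C(C)=O`: C2 carries the acetyl group and a double bond to N5, N5 carries a positive charge and a methyl group, and C8 is a methylene end with a negative charge, bonded to N5. The other is `[CH2:4]=[CH:7]N(C)C`: C4 is the methylene end of the double bond to C7, and C7 carries the dimethylamino group. Each new bond joins a carbon of one reactant to a carbon of the other. Joining C2 to C4 and C8 to C7 links the two reactants at both ends. The drawn product holds a five-membered ring with one nitrogen. In the product N5 stays bonded to C2 and C8, the acetyl group stays on C2, and the dimethylamino group stays on C7. Both formal charges are gone in the product.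

The step drawn here, read from left to right, is a 1,3-dipolar cycloaddition of an azomethine ylide to an alkene.

C2 and C4 meet on one side of the new ring, C8 and C7 on the other. Here the level is B3LYP-D3(BJ)/def2-SVP in the gas phase, energies are told in electronic energy and a barrier is measured from the complex of the two partners, save where something else is named. The bond orders are of Wiberg's kind, in the IAO basis. Along the path the bonds change in one stage. The bonds to look at on the climb are C2-C4 and C8-C7: the point at 24% of the stretch of the path in which the bonds change has an electronic energy at B3LYP-D3(BJ)/def2-SVP in the gas phase of 10.7 kcal/mol above the complex of the two partners, with 2.50 Å for C2-C4 (bond order 0.15), 2.50 Å for C8-C7 (0.16).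

Where does the transition state lie? The transition state lies at 44% of the stretch of the path in which the bonds change. What do C2-C4 and C8-C7 show at that place? The point at 44% of the stretch of the path in which the bonds change has an electronic energy at B3LYP-D3(BJ)/def2-SVP in the gas phase of 14.3 kcal/mol above the complex of the two partners, with 2.29 Å for C2-C4 (bond order 0.35), 2.25 Å for C8-C7 (0.38).

How far have the bond changes come there? Judged by how far the bond changes have come at the transition state, 36% on average (under 40% early, over 60% late), the transition state is early; the per cent of the stretch says where it lies on the way, which is another measure. The transition state is endo, with the acetyl carbonyl group s-cis to the reacting C2-N5 double bond.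

How high does the transition state stand? The calculation gives a barrier that comes to 14.3 kcal/mol in electronic energy above the complex of the two partners at B3LYP-D3(BJ)/def2-SVP in the gas phase. Beside it stands a barrier that comes to 16.4 kcal/mol in electronic energy above the complex of the two partners at ωB97M-V/def2-TZVP//B3LYP-D3(BJ)/def2-SVP in the gas phase.

What do C2-C4 and C8-C7 show on the way down from the top? The point at 75% of the stretch of the path in which the bonds change has an electronic energy at B3LYP-D3(BJ)/def2-SVP in the gas phase of 0.7 kcal/mol below the complex of the two partners, with 1.94 Å for C2-C4 (bond order 0.75), 1.86 Å for C8-C7 (0.79). From the point at 75% of that stretch the energy has 37.4 kcal/mol yet to fall to the minimum at the product end of the path. The path has a reaction energy that comes to -38.1 kcal/mol in electronic energy between the minima at the two ends of the path at B3LYP-D3(BJ)/def2-SVP in the gas phase. On the same geometries the more reliable ωB97M-V/def2-TZVP gives this step a reaction energy of -48.3 kcal/mol.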